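`C[CH2:5][OH:3].CCC[N:1]=[CH2:6]>>C[CH:5]=[O:3].CCC[NH:1][CH3:6]`

`C[CH2:5][OH:3].CC(C)[N:1]=[CH2:6]>>C[CH:5]=[O:3].CC(C)[NH:1][CH3:6]`

Taken from left to right as drawn, the one reaction is an uncatalysed transfer of two hydrogens from an alcohol to an imine and so is the other.

The single change between the two structures is the group on N1: the propyl member carries a propyl group there, the isopropyl member an isopropyl group. Each left-hand side holds ethanol and an imine with a methylene end at C6. Each right-hand side holds acetaldehyde and a secondary amine with a methyl group at C6. In both members, the right-hand side has two bonds that the left-hand side lacks, H5-C6 and H3-N1, and two are gone, H5-C5 and O3-H3. C5-O3 rises to a double bond, and C6-N1 drops to a single bond. On each side the changed group sits on N1, an atom whose bonds change. The propyl group is joined to N1 through its terminal carbon, the isopropyl group through its central carbon.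

Structures are not part of the comparison: reactants and products are those optimised at B3LYP-D3(BJ)/def2-SVP for both levels; gas phase and electronic energy are common to the four reaction energies; one definition serves both members: right-hand side less left-hand side, taken between the separate, relaxed molecules of the two sides; two reaction energies within 1.0 kcal/mol of each other are too close to call; otherwise the more negative one is named as the lower. Taken at B3LYP/def2-SVP, the reaction energy is -9.9 kcal/mol in the propyl member's case and -8.8 kcal/mol in the isopropyl member's; the propyl member's reaction energy is the lower of the two, by 1.1 kcal/mol. The propyl member has a reaction energy of -9.8 kcal/mol at B3LYP-D3(BJ)/def2-SVP, the isopropyl member one of -9.2 kcal/mol: too close to call, the difference being 0.6 kcal/mol. The difference, the isopropyl member's reaction energy less the propyl member's, is itself a reaction energy: that of a formal exchange, the isopropyl member's reaction run forwards and the propyl member's run backwards. From B3LYP/def2-SVP to B3LYP-D3(BJ)/def2-SVP, +0.1 kcal/mol is the shift of the propyl member's reaction energy and -0.4 kcal/mol that of the isopropyl member's; the difference reads +1.1 kcal/mol at B3LYP/def2-SVP and +0.6 kcal/mol at B3LYP-D3(BJ)/def2-SVP and so changes by 0.5 kcal/mol. The count for this class covers 166 pairs built from 154 reactions: a reaction energy shifts by 0.5 kcal/mol in the median, a difference by 0.2 kcal/mol (sizes only); eight in ten differences change by 0.6 kcal/mol at most; a lower member can be named at B3LYP/def2-SVP in 115 pairs: at B3LYP-D3(BJ)/def2-SVP the same member is lower in 107, the other in none, and the call is too close in 8; that count includes this pair. Given a further pair from this class, the difference at B3LYP-D3(BJ)/def2-SVP can be put equal to the one at B3LYP/def2-SVP, a rule that is off by 0.6 kcal/mol or less eight times out of ten; the ranking is kept in 107 of 115 ranked pairs; for a single reaction energy the median shift is 0.5 kcal/mol, two times the difference's 0.2 kcal/mol or more; agreement between the two settings is counted; the accuracy of either level is a separate matter. Held against that rule, this pair's difference changes by 0.5 kcal/mol, within the rule's 0.6 kcal/mol; the propyl member lies lower at B3LYP/def2-SVP, while at B3LYP-D3(BJ)/def2-SVP no lower member can be named.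

How often such an estimate holds was counted on some computed cases of the class; for further cases it may hold less often.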